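`[CH:4]#[N+:8][NH-:2].FC(F)(F)[N:5]=[CH2:6]`

Bonds to make: C4-N5 and N2-C6, two new bonds in this reaction: `[CH:4]#[N+:8][NH-:2].FC(F)(F)[N:5]=[CH2:6]>>FC(F)(F)[N:5]1[CH:4]=[N:8][NH:2][CH2:6]1`. Nothing drawn breaks outright: every bond on the left still links the same atoms on the right. The step drawn here, read from left to right, is a 1,3-dipolar cycloaddition of a nitrile imine to an imine.

Reading the left partner, `[CH:4]#[N+:8][NH-:2]`, atom by atom: C4 carries one hydrogen and is joined to N8 by a triple bond; N8 bears the formal plus charge and is joined to N2; N2 bears one hydrogen and the formal minus charge. The chain has three heavy atoms, C4, N8 and N2, with C4 and N2 as its two ends. The right partner, `FC(F)(F)[N:5]=[CH2:6]`, has a double bond between N5 and C6: N5 carries the trifluoromethyl group and C6 is a methylene end. Each end of the chain has to find one end of that double bond: C4 goes to N5, N2 goes to C6.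

The drawn product, `FC(F)(F)[N:5]1[CH:4]=[N:8][NH:2][CH2:6]1`, is a five-membered ring. Around it run N5, C4, N8, N2 and C6, and the trifluoromethyl group stays on N5. In it N5-C6 drops to a single bond, C4-N8 is drawn double where it was drawn triple, and both formal charges are gone.

Conventions for the numbers: the level is B3LYP-D3(BJ)/def2-SVP in the gas phase and the energies are given in electronic energy, unless something else is named; a barrier is counted from the complex of the two partners. Likewise, by bond order is meant the Wiberg bond order in the IAO basis, by charge the IAO charge.

The pairs to watch are C4 with N5 and N2 with C6. 3% into the stretch of the path in which the bonds change, the electronic energy at B3LYP-D3(BJ)/def2-SVP in the gas phase stands at 2.5 kcal/mol above the complex of the two partners; C4-N5 is 2.73 Å long (bond order 0.05), N2-C6 is 2.55 Å long (0.10).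

Where does the transition state lie along this stretch? The transition state comes at 39% of the stretch of the path in which the bonds change. How high does that saddle point stand? The calculation gives a barrier of 6.3 kcal/mol in electronic energy above the complex of the two partners at B3LYP-D3(BJ)/def2-SVP in the gas phase. Beside it stands a barrier of 6.7 kcal/mol in electronic energy above the complex of the two partners at ωB97M-V/def2-TZVP//B3LYP-D3(BJ)/def2-SVP in the gas phase. And how far have the bond changes come at that saddle point? Judged by how far the bond changes have come at the transition state, 25% on average (under 40% early, over 60% late), the transition state is early; the per cent of the stretch says where it lies on the way, which is another measure. Along the path the bonds change in one stage.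

Back to the same pairs, C4 with N5 and N2 with C6. 52% into the stretch of the path in which the bonds change, the electronic energy at B3LYP-D3(BJ)/def2-SVP in the gas phase stands at 4.0 kcal/mol above the complex of the two partners; C4-N5 is 2.10 Å long (bond order 0.39), N2-C6 is 2.06 Å long (0.47). Note that the point at 52% of that stretch is not the path's end: its energy stands 58.2 kcal/mol above the minimum at the product end of the path. The step has a reaction energy in electronic energy between the minima at the two ends of the path at B3LYP-D3(BJ)/def2-SVP in the gas phase that comes to -54.2 kcal/mol.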